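`C[C:8](C)=[O+:2][O-:7]`

Both reactions share one core: a carbon, C8, doubly bonded to O2, which bears the positive charge and carries O7, which bears the negative charge. The plain case is `C[C:8](C)=[O+:2][O-:7]>>C[C:8]1(C)[O:2][O:7]1`, and the varied case is `c1ccc(C[C:8](Cc2ccccn2)=[O+:2][O-:7])nc1>>c1ccc(C[C:8]2(Cc3ccccn3)[O:7][O:2]2)nc1`. In both, C8-O7 forms and C8-O2 drops to a single bond. The O2-O7 link stays in place. The product in each case has a three-membered ring of one carbon and two oxygens.

What has been changed, and where does it sit? C8 carries two carbons in both members. In the hydrogen member these are methyl groups. In the 2-pyridyl member each of them has one hydrogen replaced by a six-membered ring, with the ring nitrogen beside the carbon that holds the methylene end. The change therefore sits on the neighbours of C8, and the rings stand on no atom that gains or loses a bond. Does a group at that position touch the barrier? Does it touch the transition state? Does it touch the energy of the closed ring?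

How high is the barrier in each member? Unless something else is named, an energy here is an electronic energy at ωB97M-V/def2-TZVP on geometries from B3LYP-D3(BJ)/def2-SVP in the gas phase, and a barrier is counted from the reactant at its lowest located minimum. In the calculation, from the hydrogen member to the 2-pyridyl member the barrier in electronic energy above the reactant at its lowest located minimum at ωB97M-V/def2-TZVP//B3LYP-D3(BJ)/def2-SVP in the gas phase goes up by 1.7 kcal/mol, from 21.1 kcal/mol to 22.8 kcal/mol.

What do the two transition states look like? The neighbours of C8 carry the change, and C8 is also the atom that takes up the new bond to O7. The next thing to ask about is therefore that forming bond and the charges on its two atoms. The bond orders are of Wiberg's kind, in the IAO basis and the charges are IAO charges, at B3LYP-D3(BJ)/def2-SVP. Set side by side, the two members are about the same in the share of its change in bond order that C8-O7 has made, the charge on C8 and the charge on O7, all at the transition state.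

Where on the path does each saddle point stand? For this pair, the transition state is early in both members.

Where does the step end? Each member arrives at its closed ring, and for these two products the reaction energy in electronic energy between the separate, relaxed molecules of the two sides at ωB97M-V/def2-TZVP//B3LYP-D3(BJ)/def2-SVP in the gas phase for the 2-pyridyl member, -22.0 kcal/mol, is higher than that for the hydrogen member, -23.1 kcal/mol.

How do the two barriers compare at a second level of theory? The barrier in electronic energy above the reactant at its lowest located minimum at B3LYP-D3(BJ)/def2-SVP in the gas phase for the hydrogen member, 23.7 kcal/mol, and that for the 2-pyridyl member, 24.6 kcal/mol, are about the same.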